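I look at the drawing before anything else: `C/[N+:2]([O-:8])=[CH:6]/c1ccccc1Cl.FC(F)[C:1]#[CH:5]>>C[N:2]1[O:8][CH:5]=[C:1](C(F)F)[C@@H:6]1c1ccccc1Cl`. I read the left side. C6 carries a hydrogen and a phenyl ring whose chlorine stands ortho to C6. N2 carries a methyl group and O8. N2 has a positive formal charge, and O8 has a negative one. On the alkyne, C1 carries the difluoromethyl group and C5 carries a hydrogen.

As drawn, from left to right, this step is a 1,3-dipolar cycloaddition of a nitrone to an alkyne.

I commit to the bookkeeping. Two bonds form: C6-C1 and O8-C5. C6-N2 drops to a single bond. C1-C5 is drawn triple on the left and double on the right. The product has a five-membered ring of N2, O8, C5, C1 and C6. The difluoromethyl group stays on C1, so it ends up next to C6, the carbon with the aryl ring. At the saddle point the reacting atoms form a ring of five atoms.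

So I have my questions. How high is that saddle point? From where do I count it? What happens to the number when I keep the structures and change the method?

I fix the convention now: what follows is electronic energy at ωB97M-V/def2-TZVP on geometries from B3LYP-D3(BJ)/def2-SVP in the gas phase, with each barrier counted from the separated molecules, wherever nothing else is named. The calculation puts the saddle point at a barrier of 10.3 kcal/mol above the separated molecules, in electronic energy at ωB97M-V/def2-TZVP//B3LYP-D3(BJ)/def2-SVP in the gas phase.

Next I move my zero to the complex that the two partners form. The same saddle point has a barrier of 17.7 kcal/mol above the complex of the two partners, in electronic energy at ωB97M-V/def2-TZVP//B3LYP-D3(BJ)/def2-SVP in the gas phase.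

I still want the distance between the two zeros. Counted from the complex of the two partners the barrier in electronic energy at B3LYP-D3(BJ)/def2-SVP in the gas phase is 10.6 kcal/mol higher than counted from the separated molecules. The depth of the complex is no sharp number here: in a double-zeta basis close partners borrow each other's basis functions, and that lowers both the complex and the transition state by a few kcal/mol against the separated molecules.

Now I hold the structures still and change the method alone. One set of structures, the saddle point and the minima on both sides as optimised at B3LYP-D3(BJ)/def2-SVP, gives a barrier in electronic energy above the separated molecules in the gas phase of 5.8 kcal/mol at B3LYP-D3(BJ)/def2-SVP, 4.6 kcal/mol at PBE0-D3(BJ)/def2-SVP, 11.4 kcal/mol at ωB97X-D/6-311+G(d,p), 13.7 kcal/mol at ωB97X-D/def2-TZVP and 10.3 kcal/mol at ωB97M-V/def2-TZVP.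

I take these one at a time against the level of the geometry. Set against B3LYP-D3(BJ)/def2-SVP, PBE0-D3(BJ)/def2-SVP//B3LYP-D3(BJ)/def2-SVP lowers the barrier, counted from the separated molecules, by 1.2 kcal/mol; both barriers are in electronic energy in the gas phase. Then, set against B3LYP-D3(BJ)/def2-SVP, ωB97X-D/6-311+G(d,p)//B3LYP-D3(BJ)/def2-SVP raises the barrier, counted from the separated molecules, by 5.6 kcal/mol; both barriers are in electronic energy in the gas phase. Last, set against B3LYP-D3(BJ)/def2-SVP, ωB97X-D/def2-TZVP//B3LYP-D3(BJ)/def2-SVP raises the barrier, counted from the separated molecules, by 7.9 kcal/mol; both barriers are in electronic energy in the gas phase.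

One question remains: where does the step lead?

The step has a reaction energy that comes to -45.9 kcal/mol between the minima at the two ends of the path, in electronic energy at ωB97M-V/def2-TZVP//B3LYP-D3(BJ)/def2-SVP in the gas phase.

The path has a reaction energy that comes to -40.5 kcal/mol between the minima at the two ends of the path, in electronic energy at B3LYP-D3(BJ)/def2-SVP in the gas phase.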